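`C/[N:9]=[C:8](\C)[O:3][c:2]1ccccc1>>C[N:9]([C:8](C)=[O:3])[c:2]1ccccc1`

`C/[N:9]=[C:8](\C)[O:3][c:2]1ccc(C(=O)C(F)(F)F)cc1>>C[N:9]([C:8](C)=[O:3])[c:2]1ccc(C(=O)C(F)(F)F)cc1`

Taken from left to right as drawn, the one reaction is a Chapman rearrangement and so is the other.

The single change between the two structures lies on the benzene ring: the hydrogen member has a hydrogen atom on the ring carbon opposite C2, and the trifluoroacetyl member has a trifluoroacetyl group on that carbon. On the left-hand side of each reaction stands an imidate. There C8 carries a methyl group, is doubly bonded to N9 and singly bonded to O3; N9 carries a methyl group of its own, and O3 is bonded to the ring at C2. On the right-hand side of each reaction stands an amide. There C8 keeps its methyl group, is doubly bonded to O3 and singly bonded to N9; N9 carries its methyl group and is bonded to the ring at C2. The right-hand side has the C2-N9 bond, which the left-hand side lacks, and the C2-O3 bond is gone. O3-C8 rises to a double bond, and C8-N9 drops to a single bond. These changes are the same in the hydrogen member and the trifluoroacetyl member. The trifluoroacetyl group stands further off on both sides: it is on none of the atoms whose bonds change and next to none of them. Two ring carbons separate its ring carbon from C2 in either direction around the ring, on the left-hand side and on the right-hand side alike.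

Lower means more negative or less positive, and a lower member is named only where the two differ by more than 1.0 kcal/mol; the reaction energies compared are electronic ones, from the single level B3LYP-D3(BJ)/def2-SVP; right-hand side less left-hand side, taken between the reactant and the product, each at its lowest located minimum: that is either member's reaction energy; the four numbers rest on the structures optimised in the gas phase.

The reaction energies in the gas phase are -21.3 kcal/mol (the hydrogen member) and -19.7 kcal/mol (the trifluoroacetyl member); the two differ by 1.6 kcal/mol, with the hydrogen member the lower.

Taken in a conductor-like polarizable continuum model of toluene, the reaction energy is -22.1 kcal/mol in the hydrogen member's case and -20.9 kcal/mol in the trifluoroacetyl member's; the hydrogen member's reaction energy is the lower of the two, by 1.2 kcal/mol.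

The difference, the trifluoroacetyl member's reaction energy less the hydrogen member's, is itself a reaction energy: that of a formal exchange, the trifluoroacetyl member's reaction run forwards and the hydrogen member's run backwards.

Between the gas phase and the conductor-like model of toluene the shifts in reaction energy are -0.8 kcal/mol for the hydrogen member, -1.2 kcal/mol for the trifluoroacetyl member; with its sign, the difference is +1.6 kcal/mol before and +1.2 kcal/mol after the change, 0.4 kcal/mol apart.

For this class the count runs over 178 pairs, which draw on 132 reactions: the median sizes are 0.7 kcal/mol for the shift of a reaction energy and 0.2 kcal/mol for the change of a difference; in eight pairs out of ten the change stays at 0.5 kcal/mol or less; for the 67 pairs that can be ranked in the gas phase, the ranking in the conductor-like model of toluene is the same in 53, reversed in none and too close to call in 14; this pair was itself counted.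

Given a further pair from this class, take the difference in the conductor-like model of toluene to be its value in the gas phase: within 0.5 kcal/mol of that value eight times out of ten; the lower member stays the lower in 53 of 67 pairs that can be ranked; the 0.2 kcal/mol of a difference compares with 0.7 kcal/mol for a reaction energy on its own: at least double; what is measured is the change of medium, not the error of the continuum model.

The rule, applied to this pair, misses by 0.4 kcal/mol, within the 0.5 kcal/mol allowed; the ranking is the same both times: the hydrogen member lies lower in the gas phase and in the conductor-like model of toluene.

How often such an estimate holds was counted on some computed cases of the class; for further cases it may hold less often.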